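Start with what sits on the reacting atoms in the drawing: `C[C:3](O)([NH:1][CH2:5]N)[CH3:8]>>C[C-:3](O)/[NH+:1]=[CH:5]/N.[CH4:8]`. The steps of its class are taken from two public data sets and computed anew: those in which the same pattern of bonds between the same elements forms, breaks and changes in order.

The reactant `C[C:3]([CH3:8])(O)[NH:1][CH2:5]N` is a small open chain with no ring. C3 carries four groups and no hydrogen: a hydroxyl group, an unlabelled methyl group, the methyl group C8 and the nitrogen N1. An oxygen and a nitrogen therefore sit on the same carbon as the methyl group that reacts. N1 bears one hydrogen and links C3 to C5. C5 is a methylene carbon with two nitrogens on it, N1 and the nitrogen of a terminal amino group. Its two hydrogens are H5 and one unnamed hydrogen. C8 and H5 thus start out on different carbons, with N1 between those carbons.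

One molecule goes in and two come out, and no other reagent is drawn. C3-C8 breaks, and the methyl group C8 leaves C3. C5-H5 breaks as well, and H5 goes over to C8. C8-H5 is the new bond, and it makes methane, `C`. C3-N1 is drawn as a single line on both sides. The hydrogen on oxygen, the hydrogen on N1 and the two hydrogens of the amino group stay where they are drawn.

The other product, `C[C-:3](O)/[NH+:1]=[CH:5]/N`, is neutral overall and carries two formal charges. C3 now bears a negative charge, along with its hydroxyl group and one methyl group. N1 bears a positive charge and is drawn with a double bond to the neighbouring carbon, which keeps one hydrogen and the amino group.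

On geometries from B3LYP-D3(BJ)/def2-SVP throughout: electronic energies in the gas phase, with barriers from the minimum at the reactant end of the path. From M06-2X/def2-TZVP to ωB97M-V/def2-TZVP this step's barrier goes from 82.2 kcal/mol to 82.6 kcal/mol: by +0.4 kcal/mol. The class's own record, 79 steps computed alike: a median move of +0.4 kcal/mol, eight of ten from -0.1 kcal/mol to +0.8 kcal/mol: this step lies inside that span. The class's median move, +0.4 kcal/mol, is small: what counts on a next step of this class computed alike is the allowance: the barrier at M06-2X/def2-TZVP with the median added came within 0.5 kcal/mol of the barrier at ωB97M-V/def2-TZVP in eight of ten or more of these steps. For this step too the sum came within the allowance: 82.6 kcal/mol, 0.0 kcal/mol from its barrier at ωB97M-V/def2-TZVP; taken as it is, the barrier at M06-2X/def2-TZVP misses that at ωB97M-V/def2-TZVP by 0.4 kcal/mol; this step is one of the 79 steps counted.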